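`CS[C:9](=[S:5])[O:2][C@@H:1](C(C)(C)C)[CH3:8]`

A tert-butyl group and a methyl carbon, C8, sit on C1 of the reactant, and a methylthio group sits on C9: `CS[C:9](=[S:5])[O:2][C@@H:1](C(C)(C)C)[CH3:8]>>CS[C:9]([SH:5])=[O:2].CC(C)(C)[CH:1]=[CH2:8]`. The step drawn here, read from left to right, is a Chugaev elimination.

The molecule on the left is a methyl xanthate of a secondary alcohol. C1 carries four different substituents: one hydrogen, the tert-butyl group, C8 and the oxygen O2, which makes it a stereocentre as drawn. O2 links C1 to C9. C9 is the carbon of the thiocarbonyl group: it bears O2, the double-bonded sulfur S5 and the sulfur of the methylthio group. The quaternary carbon of the tert-butyl group bears no hydrogen. C8 is therefore the one carbon next to C1 with hydrogens on it. It has three, and H8 is the one that moves.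

One molecule gives two. Two bonds break: C8-H8 and C1-O2. At the saddle point the reacting atoms H8, S5, C9, O2, C1 and C8 form a ring of six atoms. One bond forms, H8-S5, and S5 becomes the sulfur of a thiol group. C9-S5 drops to a single bond and O2-C9 rises to a double bond, which gives a carbonyl group at C9 that still bears the methylthio group. This first product is a thiol ester of carbonic acid type, with its carbonyl carbon flanked by two sulfur atoms. In the second product, C8-C1 rises to a double bond. This alkene has a methylene end at C8, and C1 bears one hydrogen and the tert-butyl group, with its stereocentre gone.

In this class one molecule passes through the saddle point; level, geometries and harmonic frequencies: B3LYP-D3(BJ)/def2-SVP; an ideal gas, 298.15 K, 1 atm; barriers count from the reactant at its lowest located minimum. Added here are the changes in zero-point energy and thermal enthalpy and the entropy term, which is minus the temperature times the change in entropy. 31.3 kcal/mol in electronic energy, 26.9 kcal/mol in free energy: a correction of -4.4 kcal/mol. One molecule keeps its translation and nearly all its rotation: the entropy term alone comes to -0.3 kcal/mol. Over 109 counted reactions of the class: a median of -4.8 kcal/mol, -5.9 kcal/mol to -3.2 kcal/mol for four in five; here it lies inside that range. What to try on a further reaction of the class: take off 4.8 kcal/mol, allow a margin of 1.6 kcal/mol; at least four cases in five stayed inside that. Here: 26.5 kcal/mol with the median correction, 26.9 kcal/mol by the calculation: 0.4 kcal/mol apart, inside the margin.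

How often such an estimate holds was counted on some computed cases of the class; for further cases it may hold less often.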